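`COc1cccc([C@:3]2(C)[CH2:4][C:2](=O)[O:1]2)c1`

C3 carries a methyl group and a benzene ring with a methoxy group meta to it, and next to C3 stands C4, a methylene carbon: `COc1cccc([C@:3]2(C)[CH2:4][C:2](=O)[O:1]2)c1>>COc1cccc([C:3](C)=[CH2:4])c1.O=[C:2]=[O:1]`.

As drawn, from left to right, this step is a loss of carbon dioxide from a beta-lactone ([2+2] cycloreversion to an alkene).

What is the molecule on the left? `COc1cccc([C@:3]2(C)[CH2:4][C:2](=O)[O:1]2)c1` holds a ring of four atoms, a cyclic ester. Within it, O1 is bound to the carbonyl carbon C2 and to C3, and C4 links C2 to C3. The carbonyl oxygen on C2 lies outside the ring, and C3 is a stereocentre as drawn.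

What stands on the right? There are two separate molecules. `[CH2:4]=[C:3](C)c1cccc(OC)c1` is an alkene in which C3 carries the methyl group and the methoxy-substituted benzene ring, with C4 as its methylene end. `O=[C:2]=[O:1]` is carbon dioxide, with C2 between O1 and the carbonyl oxygen.

Which bonds are gone? C4-C2 breaks and C3-O1 breaks, and the ring is lost.

Which bonds are new? C4-C3 rises to a double bond, the alkene of the product. O1-C2 rises to a double bond, one of the two in carbon dioxide. No bond joins two atoms that were unbonded on the left.

The comparison is of electronic energies in the gas phase; only the level of the energy changes: the geometries are those of B3LYP-D3(BJ)/def2-SVP; each reaction energy is taken between the separate, relaxed molecules of the two sides. This step's reaction energy reads -7.6 kcal/mol at B3LYP-D3(BJ)/def2-SVP and -13.3 kcal/mol at B3LYP-D3(BJ)/def2-TZVP: the reaction energy shifts by -5.7 kcal/mol. In this class, with 172 steps counted, the median shift is -6.0 kcal/mol and eight of ten fall between -6.7 kcal/mol and -5.1 kcal/mol; among those counted, this step lies inside that span. On a further step of the class, the estimate of the reaction energy at B3LYP-D3(BJ)/def2-TZVP is the value at B3LYP-D3(BJ)/def2-SVP less 6.0 kcal/mol, allowing 0.9 kcal/mol, as far as that span reaches from the median; such a margin covers the move from one level to the other and says nothing of the error left at the second. On this step: -7.6 kcal/mol less 6.0 kcal/mol gives -13.6 kcal/mol, where B3LYP-D3(BJ)/def2-TZVP gives -13.3 kcal/mol, 0.3 kcal/mol away, inside the margin.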